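`C[CH:1]=[C:6]=O.COC(=O)OC[CH:2]=[O:4]`

A methyl group and one hydrogen sit on C1 in the drawing `C[CH:1]=[C:6]=O.COC(=O)OC[CH:2]=[O:4]>>COC(=O)OC[C@@H:2]1[C@@H:1](C)[C:6](=O)[O:4]1`, and C1 is doubly bonded to C6, which is itself doubly bonded to the ketene oxygen. In the second reactant, C2 is an aldehyde carbon: it carries one hydrogen, is doubly bonded to O4 and is joined to a methylene group. That methylene group leads through an oxygen atom to a methyl carbonate, so the methylene carbon alone separates C2 from the carbonate oxygen. In the product, C1 is bonded to C2 and O4 is bonded to C6. C1-C2 and C6-O4 are the two bonds that form, while C1-C6 and C2-O4 each drop to a single bond. C6 keeps its other oxygen as a carbonyl group, C1 keeps the methyl group, and C2 keeps the side chain with the carbonate. The product as drawn holds a four-membered ring.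

The step drawn here, read from left to right, is a [2+2] cycloaddition of a ketene with a carbonyl compound to a beta-lactone.

The forecaster reasoned that C6 would be strongly electrophilic and that C1 would be the nucleophilic end of the ketene. The carbonate-bearing methylene group was thought to make C2 somewhat more electrophilic. The forecaster reasoned that an oxygen lone pair donating into an empty orbital at C6 would start the reaction. The forecaster expected C6-O4 to change before C1-C2. C1-C2 should close later, with negative charge developing on C1 and captured by C2. The forecaster concluded that the path would run in two stages through one transition state with no intermediate. The forecaster judged that the transition state would be central. The forecaster assumed that reorganisation and loss of the ketene's conjugation would be the main costs of the barrier.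

Two matters can now be followed along the path: where the saddle point lies, and how the two new bonds compare. Barriers are counted from the complex of the two partners; unless something else is named they are given in electronic energy, in the gas phase, at B3LYP-D3(BJ)/def2-SVP. Bond orders are Wiberg bond orders in the IAO basis.

The distances and bond orders at the two new contacts are the thing to read, and at 25% of the stretch of the path in which the bonds change the electronic energy at B3LYP-D3(BJ)/def2-SVP in the gas phase is 20.2 kcal/mol above the complex of the two partners, with C1-C2 at 2.35 Å (bond order 0.19), C6-O4 at 2.05 Å (0.20).

Where on this stretch does the saddle point lie? The transition state lies at 37% of the stretch of the path in which the bonds change. The blind forecast that the transition state would be central does not hold: judged by how far the bond changes have come, the transition state is early.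

And how high is it? The saddle point stands at a barrier in electronic energy above the complex of the two partners at B3LYP-D3(BJ)/def2-SVP in the gas phase that comes to 22.7 kcal/mol. Beside it stands a barrier in electronic energy above the complex of the two partners at ωB97M-V/def2-TZVP//B3LYP-D3(BJ)/def2-SVP in the gas phase that comes to 25.0 kcal/mol. Concerning the height, the blind forecast of 25.0 kcal/mol for the barrier in electronic energy above the complex of the two partners at B3LYP-D3(BJ)/def2-SVP in the gas phase came out 2.3 kcal/mol too high.

How do the two new bonds compare at the saddle point? At the transition state, C6-O4 and C1-C2 are about equally far along. Each bond can also be followed on its own: C1-C2 is half changed at 46% of the stretch of the path in which the bonds change, and C6-O4 is half changed at 46% of that stretch. As to the sequence, the blind forecast that C6-O4 would change before C1-C2 along the path stays open: the calculation does not settle it. The forecast that the path would run in two stages does not hold: the path runs in one stage.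

Beyond the saddle point the same two contacts can be read again, and at 76% of the stretch of the path in which the bonds change the electronic energy at B3LYP-D3(BJ)/def2-SVP in the gas phase is 1.4 kcal/mol below the complex of the two partners, with C1-C2 at 1.80 Å (bond order 0.84), C6-O4 at 1.44 Å (0.89). At 76% of that stretch the path is not yet at its end: the energy there lies 29.5 kcal/mol above the minimum at the product end of the path. The calculation finds a -30.9 kcal/mol reaction energy in electronic energy between the minima at the two ends of the path at B3LYP-D3(BJ)/def2-SVP in the gas phase.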